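Begin with me at the reactant end of the path, before any bond has started to change. You have two molecules in front of you, and the reaction as drawn is `CO[C:4]#[CH:6].c1ccc2c(c1)O[BH:3]O2>>CO[C:4](=[CH2:6])[B:3]1Oc2ccccc2O1`.

What is the molecule on the left? It is `[CH:6]#[C:4]OC`, a chain of two alkyne carbons with a methoxy group on one end. Read the labels with care. C4 carries the methoxy group through its oxygen, C6 carries one hydrogen of its own, and C4-C6 is drawn as a triple bond.

And its partner? It is `[BH:3]1Oc2ccccc2O1`, catecholborane: a benzene ring fused to a five-membered ring of two oxygens, one boron and two benzene carbons. The boron is B3. It holds three atoms: the two ring oxygens and H3.

As drawn, from left to right, this step is a hydroboration of an alkyne by a free monomeric borane, boron and hydrogen adding to one side over four centres.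

Now, which bonds change between these named atoms? Look at the right-hand structure, `[CH2:6]=[C:4](OC)[B:3]1Oc2ccccc2O1`, and follow the atoms one at a time. Where does B3 go? It forms a new bond to C4, the alkyne carbon that carries the methoxy group, and that new bond is C4-B3. Where does H3 go? It leaves boron and forms a new bond to C6, and that new bond is C6-H3. The bond that breaks is B3-H3. Boron and H3 thus end up on different carbons of the former alkyne, one on each. C4-C6, drawn as a triple bond on the left, stands as a double bond on the right.

What do the reacting atoms bear in the product? C4 holds the methoxy group, B3 and the double bond to C6, so an oxygen and a boron sit on the same carbon. C6 is a methylene end, with its own hydrogen and the former H3. B3 keeps its two ring oxygens and now has C4 where H3 stood. The methyl of the methoxy group and the benzene ring appear unchanged on both sides of the arrow, and the five-membered ring is drawn intact in the product as well.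

How far a bond has come means the share that it has made of its change in Wiberg bond order between the path's two ends; energies are electronic, at B3LYP-D3(BJ)/def2-SVP, in the gas phase, counted from the complex of the two partners.

The barrier comes to 30.7 kcal/mol, the reaction energy to -52.7 kcal/mol.

The saddle point in numbers: C4-B3 1.74 Å (bond order 0.56), C6-H3 1.73 Å (bond order 0.16) and B3-H3 1.25 Å (bond order 0.69).

33%: so far, on the mean, the three forming and breaking bonds have come at the saddle point; over 92 steps of the class, computed alike, the median is 28%, and the middle eight tenths run from 21% to 34%: this step lies at the upper edge of that span, within a point of its end.

Cut in two at their median reaction energy, -48.9 kcal/mol, these steps part so: the more downhill half has its saddle points at a median of 26%, the other half at 29%: 3 points apart, the more downhill half the less far along, but step by step the tie is weak (a correlation of +0.27 between reaction energy and progress; under +0.50): in this class the two halves do not part clearly; this step is of the more downhill half.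

Beside two other classes computed alike, from the most downhill on, each with its median reaction energy and the median of how far the bonds have come at its saddle points: this step's class, 92 steps: -48.9 kcal/mol, 28%; a Diels-Alder reaction of a 2-pyrone with an alkene, 181 steps: -14.4 kcal/mol, 40%; a loss of carbon monoxide from a pyrrole-2,3-dione to an imidoylketene, 227 steps: +38.0 kcal/mol, 74%.

Within 7 points of the median of this step's class: there lie eight of ten or more of its steps, and so much a next step of the class has to allow for. At the more reliable ωB97M-V/def2-TZVP the median reaction energy for the Diels-Alder reaction of a 2-pyrone with an alkene would be about -21 kcal/mol in place of -14.4 kcal/mol. At ωB97M-V/def2-TZVP the median reaction energy for the loss of carbon monoxide from a pyrrole-2,3-dione to an imidoylketene would be about +29 kcal/mol in place of +38.0 kcal/mol.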